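Reading `C[C:5]([CH:4]=[CH2:8])=[CH2:7].CN(C)C(=O)C[CH:1]=[O:3]>>CN(C)C(=O)C[C@H:1]1[CH2:7][C:5](C)=[CH:4][CH2:8][O:3]1`, two bonds have to be made, C7-C1 and C8-O3, and no bond has to be broken outright. Everything else that changes is bonding already in place. C7-C5 drops to a single bond, C4-C8 drops to a single bond, and C1-O3 drops to a single bond, while C5-C4 rises to a double bond. The methyl group stays on C5, and the dimethylamide side chain stays on C1 through its methylene link. In the product C1, C7, C5, C4, C8 and O3 make a six-membered ring, with O3 bonded to both C1 and C8.

As drawn, from left to right, this step is a hetero-Diels-Alder reaction of a diene with a heterodienophile.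

At the saddle point the reacting atoms form a ring of six atoms, and the shape is exo. That saddle point and the minima on both sides were optimised at B3LYP-D3(BJ)/def2-SVP, and every other level in this account is a single point on those geometries. Before I plan anything around this step, I want to know how high its barrier is, and at which level that number stands. How far does the number differ from level to level? And how far does the reaction energy differ?

The setting, unless another is named: electronic energy, B3LYP-D3(BJ)/def2-SVP, the gas phase, with a barrier measured from the separated molecules.

First the shifts, taken one functional after another. Keeping the geometry's own basis set, with B3LYP-D3(BJ)/def2-SVP as the reference, PBE0-D3(BJ)/def2-SVP//B3LYP-D3(BJ)/def2-SVP gives a barrier, counted from the separated molecules, that is 1.9 kcal/mol lower, in electronic energy in the gas phase. With the basis set changed and the rest of that level kept, with B3LYP-D3(BJ)/def2-SVP as the reference, PBE0-D3(BJ)/def2-TZVP//B3LYP-D3(BJ)/def2-SVP gives a barrier, counted from the separated molecules, that is 2.1 kcal/mol higher, in electronic energy in the gas phase. A new functional comes in on that same basis set, and with B3LYP-D3(BJ)/def2-SVP as the reference, ωB97M-V/def2-TZVP//B3LYP-D3(BJ)/def2-SVP gives a barrier, counted from the separated molecules, that is 6.4 kcal/mol higher, in electronic energy in the gas phase. Two further levels share one functional and differ in basis set. For the first of the pair, with B3LYP-D3(BJ)/def2-SVP as the reference, ωB97X-D/6-311+G(d,p)//B3LYP-D3(BJ)/def2-SVP gives a barrier, counted from the separated molecules, that is 6.4 kcal/mol higher, in electronic energy in the gas phase. For the second, with B3LYP-D3(BJ)/def2-SVP as the reference, ωB97X-D/def2-TZVP//B3LYP-D3(BJ)/def2-SVP gives a barrier, counted from the separated molecules, that is 7.9 kcal/mol higher, in electronic energy in the gas phase.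

Now the barriers themselves, level by level, in the same order. On the geometries optimised at B3LYP-D3(BJ)/def2-SVP, the saddle point's and those of the minima on both sides, the barrier in electronic energy above the separated molecules in the gas phase comes to 16.4 kcal/mol at B3LYP-D3(BJ)/def2-SVP, 14.5 kcal/mol at PBE0-D3(BJ)/def2-SVP, 18.5 kcal/mol at PBE0-D3(BJ)/def2-TZVP, 22.8 kcal/mol at ωB97M-V/def2-TZVP, 22.8 kcal/mol at ωB97X-D/6-311+G(d,p) and 24.3 kcal/mol at ωB97X-D/def2-TZVP.

Now the other end of the path. How far down does the product lie from the separate starting molecules? The calculation finds a reaction energy of -29.6 kcal/mol in electronic energy between the separate, relaxed molecules of the two sides at B3LYP-D3(BJ)/def2-SVP in the gas phase. The next two levels give a reaction energy of -38.2 kcal/mol in electronic energy between the separate, relaxed molecules of the two sides at PBE0-D3(BJ)/def2-SVP//B3LYP-D3(BJ)/def2-SVP in the gas phase and a reaction energy of -31.8 kcal/mol in electronic energy between the separate, relaxed molecules of the two sides at PBE0-D3(BJ)/def2-TZVP//B3LYP-D3(BJ)/def2-SVP in the gas phase. Then comes a reaction energy of -29.0 kcal/mol in electronic energy between the separate, relaxed molecules of the two sides at ωB97M-V/def2-TZVP//B3LYP-D3(BJ)/def2-SVP in the gas phase. The final pair stands at a reaction energy of -28.6 kcal/mol in electronic energy between the separate, relaxed molecules of the two sides at ωB97X-D/6-311+G(d,p)//B3LYP-D3(BJ)/def2-SVP in the gas phase and a reaction energy of -27.7 kcal/mol in electronic energy between the separate, relaxed molecules of the two sides at ωB97X-D/def2-TZVP//B3LYP-D3(BJ)/def2-SVP in the gas phase.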